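The forecaster thought of the amino group on seeing `C=C(C)[C:1]1([C:4](=C)C)[O:8][CH:9]1N>>C=C(C)[C:1](=[O:8])[CH:9](N)[C:4](=C)C`. What does the drawing itself settle? The three-membered ring holds C1, O8 and C9. C1 carries two isopropenyl groups, and C4 is the attached carbon of one of them. C9 carries the amino group and a hydrogen. On the right-hand side C1 is the carbonyl carbon, and C9 bears both the amino group and C4. So C9-C4 forms, C1-C4 breaks, C9-O8 breaks and C1-O8 rises to a double bond. The drawing leaves open the height of the climb and the look of the saddle point between the two sides. For those there is, to begin with, only reasoning.

The forecaster reasoned that the lone pair of the amino group would donate into an empty orbital developing at C9. The forecaster reasoned that this donation would make C9-O8 the bond to loosen ahead of the others. The forecaster expected the isopropenyl group to begin sliding over from C1 as the ring opened. How high should such a climb be? The forecaster argued that the gas phase would offer no acid to assist the departing oxygen. The forecaster argued also that the amino group and the easily migrating unsaturated group would bring the climb below what a bare epoxide would need. How long should the two breaking bonds be at the saddle point? The forecaster pictured C9-O8 as stretched and on the way to breaking. The forecaster pictured C1-C4 as elongated yet far from gone. Where on the path should all this sit? The forecaster concluded that the transition state would stand in the middle of the path.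

Each of these claims needs a number before it can be weighed. For what comes next, unless something else is named, an energy here is an electronic energy at ωB97M-V/def2-TZVP on geometries from B3LYP-D3(BJ)/def2-SVP in the gas phase, and a barrier is counted from the minimum at the reactant end of the path. Is there a saddle point between the two ends at all? The optimised structure has a single imaginary frequency of 267i cm-1. How high does it stand? With the saddle point and the minima on both sides kept as optimised at B3LYP-D3(BJ)/def2-SVP, the barrier in electronic energy above the minimum at the reactant end of the path in the gas phase comes to 40.6 kcal/mol at B3LYP-D3(BJ)/def2-SVP, 44.7 kcal/mol at M06-2X/def2-TZVP and 43.2 kcal/mol at ωB97M-V/def2-TZVP. The blind forecast of 28.0 kcal/mol for the barrier in electronic energy above the minimum at the reactant end of the path at ωB97M-V/def2-TZVP//B3LYP-D3(BJ)/def2-SVP in the gas phase came out 15.2 kcal/mol too low. And how do the two ends compare with each other? The calculation gives a -11.2 kcal/mol reaction energy in electronic energy between the minima at the two ends of the path at ωB97M-V/def2-TZVP//B3LYP-D3(BJ)/def2-SVP in the gas phase.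

Now the geometry, one bond at a time. How long is C1-C4 along the way? The optimised structures have C1-C4 measuring 1.51 Å at the reactant end of the path and then C1-C4 measuring 1.64 Å at the transition state. The forecast of 1.92 Å for C1-C4 came out 0.28 Å too long. The same question goes to the ring bond C9-O8. The computed geometries have C9-O8 measuring 1.45 Å at the reactant end of the path and then C9-O8 measuring 2.34 Å at the transition state. The forecast of 2.10 Å for C9-O8 came out 0.24 Å too short. The remaining bond is absent on the left-hand side, and its length needs a reference from the other end. Here the calculation has C9-C4 measuring 2.24 Å and C9-C4 measuring 1.54 Å at the product end of the path. C1-C4 at the transition state, 1.64 Å, is shorter than C9-C4, 2.24 Å.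

Can distances alone be trusted as a gauge? A second gauge is available, and bond orders are Wiberg bond orders in the IAO basis and charges are IAO charges, at B3LYP-D3(BJ)/def2-SVP. The two bonds being broken show a C9-O8 bond order of 0.18 at the transition state and a C1-C4 bond order of 0.77. The bond being made shows a C9-C4 bond order of 0.13, and the carbonyl in the making shows a C1-O8 bond order of 1.22. What does the oxygen itself carry? The computed charges have O8 with a charge of -0.45 e at the reactant end of the path and then O8 with a charge of -0.71 e at the transition state. Which bond moves in the imaginary mode? Of the stretching of the three forming and breaking bonds in the imaginary mode, C1-C4 makes up 50%. One thing remains to be known: how far each bond has come. C9-O8 stands at 86% of its change in bond order at the transition state, while C1-C4 stands at 21% of its change in bond order. C9-C4 stands at 13% of its change in bond order, and the three forming and breaking bonds have made 40% of their change in bond order on average. The blind forecast that the transition state would be central does not hold: the transition state is early.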